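`CO[c:8]1[cH:6][cH:4]o[cH:1]1.C1CC1[CH:7]=[O:9]>>CO[C:8]1=[CH:6][C@H:4]2O[C@@H:1]1[O:9][C@H:7]2C1CC1`

`N#C[c:8]1[cH:6][cH:4]o[cH:1]1.C1CC1[CH:7]=[O:9]>>N#C[C:8]1=[CH:6][C@@H:4]2O[C@H:1]1[O:9][C@@H:7]2C1CC1`

Each of the two reactions drawn here, read from left to right, is a hetero-Diels-Alder reaction of a diene with a heterodienophile.

The single change between the two structures lies at C8, which bears a methoxy group in the methoxy member and a cyano group in the cyano member. Each diene is a furan: the ring oxygen joins C1 and C4, and the ring carbons run C1, C8, C6, C4. The partner in both members is the same aldehyde, with C7 doubly bonded to O9 and a cyclopropyl group on C7. Two bonds form in each reaction, C4-C7 and C1-O9, and neither reaction has a bond that breaks outright. Within the diene, C4-C6 and C8-C1 each drop to a single bond, and C6-C8 rises to a double bond; C7-O9 also drops to a single bond. The changed group stands on neither end of a new bond: C8 forms none itself, but it is directly bonded to C1, which takes up O9, and C6 separates it from C4, which takes up C7. Each product is a bridged bicycle. Its new six-membered ring runs C1, C8, C6, C4, C7, O9, the furan oxygen bridges C1 and C4, and the group on C8 stands on the remaining double bond, with cyclopropyl on C7.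

Two barriers that lie 1.0 kcal/mol or less apart count as too close to call; the two barriers have one kind of zero: the separated molecules; one set of geometries, from B3LYP-D3(BJ)/def2-SVP, serves both kinds of energy, and the harmonic frequencies come from there too; the level B3LYP-D3(BJ)/def2-SVP and the gas phase hold for every barrier here; the free energies are for 298.15 K, each molecule taken as an ideal gas at 1 atm; the free energy, unlike the electronic energy, counts that two separate molecules give up free motion to reach one saddle point.

In electronic energy one finds a barrier of 26.7 kcal/mol for the methoxy member and of 28.2 kcal/mol for the cyano member: the methoxy member has the lower one, by 1.5 kcal/mol.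

For the methoxy member the barrier in free energy is 41.1 kcal/mol, for the cyano member it is 42.6 kcal/mol; the methoxy member's is the lower by 1.5 kcal/mol.

Going from electronic energy to free energy, the barrier of the methoxy member moves by +14.4 kcal/mol, that of the cyano member by +14.4 kcal/mol; the gap, the cyano member's barrier less the methoxy member's, stays at +1.5 kcal/mol: no move, to the tenth.

Taking the counted pairs of the class together, 509 pairs of 516 reactions, by size, the median move is 15.2 kcal/mol for a barrier and 0.4 kcal/mol for a gap, and eight gaps of ten move by 0.7 kcal/mol or less; 357 of the pairs have a gap that is called in electronic energy: in free energy the order is kept in 325 of these, turned round in none and too close to call in 32; the count holds this pair too.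

As for a further pair of this class, the gap in electronic energy carries over to free energy as it is, within 0.7 kcal/mol in eight cases of ten; a single barrier is another matter: its median move, 15.2 kcal/mol, is at least twice the gap's, 0.4 kcal/mol; how true the harmonic treatment is lies outside these numbers.

The gap of this pair moves by 0.0 kcal/mol, which lies within the 0.7 kcal/mol of eight in ten; the methoxy member has the lower barrier in electronic energy and in free energy alike: the order holds.

How often such an estimate holds was counted on some computed cases of the class; for further cases it may hold less often.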